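In the reactant `[H]/N=[C:7](\C)[C:4](=C)[C:1](N)=[O:5]` the carbon C4 carries three things: a terminal methylene group through a double bond, the imine carbon C7 and the amide carbon C1. C7 bears a methyl group and is doubly bonded to a nitrogen that holds one hydrogen. C1 bears an amino group and the carbonyl oxygen O5. In the product `[H]/N=[C:7](\C)[O:5][C:1](N)=[C:4]=C` the imine carbon has left C4 and sits on O5. Read off the two drawings, C4-C7 breaks and C7-O5 forms. C1-O5 drops to a single bond, and C1-C4 rises to a double bond. C4 thus ends with two double bonds, one to the methylene carbon and one to C1. The methyl group, the imine nitrogen and the amino group keep their places on C7 and C1 throughout.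

The imine carbon moves from one end of the chain C4, C1, O5 to the other end. At the saddle point the reacting atoms C7, C4, C1 and O5 form a ring of four atoms.

The saddle point and the minima on both sides of it were optimised once; every other level enters as a single point on those geometries. For the energies, the level is B3LYP-D3(BJ)/def2-SVP in the gas phase and the energies are given in electronic energy, unless something else is named; a barrier is counted from the minimum at the reactant end of the path.

Two questions are open. How high is the barrier of this shift at the level of the geometries, and what do the other two levels make of it? By how much does the number move when the level changes?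

For the barriers, the calculation gives the following: the barrier in electronic energy above the minimum at the reactant end of the path in the gas phase, always with the saddle point and the minima on both sides as optimised at B3LYP-D3(BJ)/def2-SVP, comes to 78.9 kcal/mol at B3LYP-D3(BJ)/def2-SVP, 80.4 kcal/mol at M06-2X/def2-TZVP and 79.4 kcal/mol at ωB97M-V/def2-TZVP.

What lies at the product end of the path? At the level of the geometries the calculation gives a 43.9 kcal/mol reaction energy in electronic energy between the minima at the two ends of the path at B3LYP-D3(BJ)/def2-SVP in the gas phase. The next level gives a 40.7 kcal/mol reaction energy in electronic energy between the minima at the two ends of the path at M06-2X/def2-TZVP//B3LYP-D3(BJ)/def2-SVP in the gas phase. The third gives a 43.1 kcal/mol reaction energy in electronic energy between the minima at the two ends of the path at ωB97M-V/def2-TZVP//B3LYP-D3(BJ)/def2-SVP in the gas phase.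

The shifts of the barrier come in the same order of levels. Set against B3LYP-D3(BJ)/def2-SVP, M06-2X/def2-TZVP//B3LYP-D3(BJ)/def2-SVP raises the barrier, counted from the minimum at the reactant end of the path, by 1.5 kcal/mol, both in electronic energy in the gas phase. Set against B3LYP-D3(BJ)/def2-SVP, ωB97M-V/def2-TZVP//B3LYP-D3(BJ)/def2-SVP moves the barrier, counted from the minimum at the reactant end of the path, by 0.5 kcal/mol, which counts as about the same, both in electronic energy in the gas phase.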